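Both paths start from the same two molecules, `CC(=O)[N-:2][N+:4](C)=[CH2:8]` and the alkyne `CO[C:5]#[CH:6]`, and both end in a five-membered ring that holds the two nitrogens. One molecule is a three-atom chain: C8 is a methylene end, N4 in the middle carries a methyl group and a positive charge, and N2 at the other end carries the acetyl group and a negative charge. The other molecule has two different carbons at its triple bond: C5 carries the methoxy group and C6 carries a hydrogen.

Whichever way the molecules meet, two new bonds form, one at C8 and one at N2. The C8-N4 bond drops to a single bond, and the C5-C6 bond drops to a double bond. What stays open is which end of the chain goes to which alkyne carbon, and for anyone planning to make this ring that is the whole question.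

On the substituted carbon at carbon path, C8-C5 forms and N2-C6 forms, giving `CO[C:5]1=[CH:6][N:2](C(C)=O)[N:4](C)[CH2:8]1`, where the methoxy carbon is bonded to the ring methylene. On the substituted carbon at nitrogen path, C8-C6 forms and N2-C5 forms, giving `COC1=CCN(C)N1C(C)=O`, where the methoxy carbon is bonded to the nitrogen with the acetyl group.

How far have the new bonds come when each path reaches its transition state? How high is each barrier, and which path has the lower one? Do the two rings differ in energy?

To judge how far a bond has changed, a yardstick is needed: the bond orders are of Wiberg's kind, in the IAO basis, at B3LYP-D3(BJ)/def2-SVP. Take the substituted carbon at carbon path. Its optimised saddle point shows 2.23 Å for C8-C5 and 2.40 Å for N2-C6 at the transition state of the substituted carbon at carbon path, and on average the two forming bonds stand at 23% of their change in bond order. The substituted carbon at nitrogen path brings the molecules together the other way round. Its saddle point shows 2.16 Å for C8-C6 and 2.54 Å for N2-C5 at the transition state of the substituted carbon at nitrogen path, and on average the two forming bonds stand at 24% of their change in bond order.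

Now the heights of the two barriers. What follows is electronic energy at ωB97M-V/def2-TZVP on geometries from B3LYP-D3(BJ)/def2-SVP in the gas phase wherever nothing else is named, with each barrier counted from the separated molecules. In the calculation, going from the substituted carbon at carbon path to the substituted carbon at nitrogen path lowers the barrier in electronic energy above the separated molecules at ωB97M-V/def2-TZVP//B3LYP-D3(BJ)/def2-SVP in the gas phase by 3.0 kcal/mol, from 13.1 kcal/mol to 10.1 kcal/mol. The substituted carbon at nitrogen path is favoured over the substituted carbon at carbon path, of the paths computed.

And the two rings themselves? The reaction energy in electronic energy between the separate, relaxed molecules of the two sides at ωB97M-V/def2-TZVP//B3LYP-D3(BJ)/def2-SVP in the gas phase on the substituted carbon at carbon path, -70.9 kcal/mol, and that on the substituted carbon at nitrogen path, -70.4 kcal/mol, are about the same.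

How do the two transition states compare? On the balance between the two new bonds, the synchronicity at the transition state of the substituted carbon at carbon path, 0.80, is larger than that at the transition state of the substituted carbon at nitrogen path, 0.63. Within the substituted carbon at nitrogen path, which new bond has come further? C8-C6 is further along than N2-C5 at the transition state of the substituted carbon at nitrogen path. And where do the saddle points stand on the way from the two molecules to the ring? The transition state is early in both paths.

A second look at the barriers comes from the calculation that produced the structures, where the barrier in electronic energy above the separated molecules at B3LYP-D3(BJ)/def2-SVP in the gas phase on the substituted carbon at carbon path, 8.2 kcal/mol, is higher than that on the substituted carbon at nitrogen path, 5.3 kcal/mol.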